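Question: what does the barrier of this hydrogen-moving step come to, and how does that number depend on the kind of energy and on the starting point of the count?

On the alkene side of `O=C(C(F)(F)F)[C:11]1=C[CH:2]=[CH:5][CH2:4][CH2:9]1.N#C/[CH:12]=[CH:6]/C#N>>O=C(C(F)(F)F)[c:11]1c[cH:2][cH:5][cH:4][cH:9]1.N#C[CH2:12][CH2:6]C#N`, C12 and C6 each carry a cyano group. On the other side, C4 and C9 are the two methylene carbons of the ring, and they hold H4 and H9. C9 is bonded to C11, and C11 bears the carbonyl group with its trifluoromethyl group. As drawn, from left to right, this step is a transfer of two hydrogens from a dihydroarene to an alkene, drawn as one step. Two bonds form, H4-C12 and H9-C6, and two break, H4-C4 and C9-H9. C12-C6 drops to a single bond. C4-C9 gains double-bond character, and the ring ends as the benzene ring of `O=C(c1ccccc1)C(F)(F)F`.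

How high is the saddle point of this change? What happens to that height from one kind of energy to the next? And from which minimum is it counted?

As a convention, what follows is electronic energy at ωB97M-V/def2-TZVP on geometries from B3LYP-D3(BJ)/def2-SVP in the gas phase wherever nothing else is named, with each barrier counted from the separated molecules. The calculation finds a barrier of 31.6 kcal/mol in electronic energy above the separated molecules at ωB97M-V/def2-TZVP//B3LYP-D3(BJ)/def2-SVP in the gas phase.

Zero-point energy is the vibrational energy that a molecule keeps even at absolute zero, and bare electronic energy leaves it out. Including it brings a barrier of 28.4 kcal/mol in electronic energy with zero-point energy above the separated molecules at ωB97M-V/def2-TZVP//B3LYP-D3(BJ)/def2-SVP in the gas phase. Enthalpy comes next, with a barrier of 27.9 kcal/mol in enthalpy above the separated molecules at ωB97M-V/def2-TZVP//B3LYP-D3(BJ)/def2-SVP in the gas phase. Free energy brings a barrier of 40.4 kcal/mol in free energy (harmonic, 1 atm) above the separated molecules at ωB97M-V/def2-TZVP//B3LYP-D3(BJ)/def2-SVP in the gas phase. A different treatment of the low modes brings a barrier of 41.7 kcal/mol in free energy (low modes after Grimme, 1 atm) above the separated molecules at ωB97M-V/def2-TZVP//B3LYP-D3(BJ)/def2-SVP in the gas phase. Changing the standard state for that treatment brings a barrier of 39.9 kcal/mol in free energy (low modes after Grimme, 1 M) above the separated molecules at ωB97M-V/def2-TZVP//B3LYP-D3(BJ)/def2-SVP in the gas phase. The harmonic treatment at that same standard state has a barrier of 38.5 kcal/mol in free energy (harmonic, 1 M) above the separated molecules at ωB97M-V/def2-TZVP//B3LYP-D3(BJ)/def2-SVP in the gas phase.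

All of these count from the separated molecules. Where else can the count begin? Counted anew, the climb comes out as a barrier of 39.3 kcal/mol in electronic energy above the complex of the two partners at ωB97M-V/def2-TZVP//B3LYP-D3(BJ)/def2-SVP in the gas phase. The same zero yields a barrier of 36.6 kcal/mol in free energy (low modes after Grimme, 1 M) above the complex of the two partners at ωB97M-V/def2-TZVP//B3LYP-D3(BJ)/def2-SVP in the gas phase.

The two zeros can also be compared at the level of the geometries. There, counted from the complex of the two partners the barrier in electronic energy at B3LYP-D3(BJ)/def2-SVP in the gas phase is 11.1 kcal/mol higher than counted from the separated molecules. The depth of the complex is no sharp number here: in a double-zeta basis close partners borrow each other's basis functions, and that lowers both the complex and the transition state by a few kcal/mol against the separated molecules.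

Where does the step lead? The step has a reaction energy in electronic energy between the minima at the two ends of the path at B3LYP-D3(BJ)/def2-SVP in the gas phase that comes to -32.4 kcal/mol. The step also has a reaction energy in electronic energy between the minima at the two ends of the path at ωB97M-V/def2-TZVP//B3LYP-D3(BJ)/def2-SVP in the gas phase that comes to -35.3 kcal/mol.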